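Structures first, with the groups at the reacting atoms read straight off them: `c1coc([C:9]([O:4][CH2:5][C:8]#[CH:2])=[CH2:6])n1>>c1coc([C:9](=[O:4])[CH2:6][CH:2]=[C:8]=[CH2:5])n1`. As drawn, from left to right, this step is a propargyl Claisen-type [3,3]-sigmatropic rearrangement to an allene.

C9 carries the oxazole ring, joined through the ring carbon that lies between the ring oxygen and the ring nitrogen. The same carbon bears the ether oxygen O4 and is double-bonded to C6, a methylene end with two hydrogens. On its other side O4 is joined to C5, a methylene carbon, and C5 is joined to C8, the inner carbon of a terminal alkyne. C2 is the outer alkyne carbon and bears one hydrogen. The reactant is therefore an ether with two different arms on O4: an alkene arm with the oxazole ring on its inner carbon, and a propargyl arm. Apart from hydrogens, the oxazole ring is the one group on the reacting atoms. Read along the chain, those atoms run C6, C9, O4, C5, C8, C2, and the two ends of that chain are the atoms that get joined.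

The new bond is C6-C2, between the methylene end and the alkyne terminus. O4-C5 breaks. The other four bonds of the chain change order: C9-O4 rises to a double bond, C6-C9 drops to a single bond, C5-C8 rises to a double bond, and C8-C2 drops to a double bond. At the saddle point the six reacting atoms form a ring. The product, `[CH2:5]=[C:8]=[CH:2][CH2:6][C:9](=[O:4])c1ncco1`, has a ketone at C9, which keeps the oxazole ring, and an allene running from C2 through C8 to C5. C6 is now a methylene link between the ketone carbon and the allene.

In this class one molecule passes through the saddle point; level, geometries and harmonic frequencies: B3LYP-D3(BJ)/def2-SVP; an ideal gas, 298.15 K, 1 atm; barriers count from the reactant at its lowest located minimum. Added here are the changes in zero-point energy and thermal enthalpy and the entropy term, which is minus the temperature times the change in entropy. The barrier goes from 23.2 kcal/mol in electronic energy to 22.9 kcal/mol in free energy: by -0.3 kcal/mol. Over 177 counted reactions of the class: a median of -0.6 kcal/mol, -1.4 kcal/mol to +0.5 kcal/mol for four in five; here it lies inside that range. For a further reaction of the class: its electronic barrier less 0.6 kcal/mol, margin 1.1 kcal/mol: enough in at least four of five counted reactions. What the median correction gives here, 22.6 kcal/mol, misses the computed 22.9 kcal/mol by 0.3 kcal/mol: inside the margin.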